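`CS[C:2](=[S:7])[O:9][CH2:3]/[CH:8]=[CH:4]/c1cccc(F)c1`

Start with what sits on the atoms that will react. C2 carries a methylthio group, a double bond to sulfur S7 and a single bond to oxygen O9. From O9 the chain runs to the methylene carbon C3, then to C8, which is double-bonded to C4. C4 carries a phenyl ring with a fluorine meta to the chain, and one hydrogen. Here is the step as drawn: `CS[C:2](=[S:7])[O:9][CH2:3]/[CH:8]=[CH:4]/c1cccc(F)c1>>CS[C:2]([S:7][C@H:4](c1cccc(F)c1)[CH:8]=[CH2:3])=[O:9]`.

As drawn, from left to right, this step is a [3,3] rearrangement of an O-allylic thiono compound to the S-allylic thiolo compound, drawn as one step.

Reading across the arrow, S7-C4 forms and O9-C3 breaks. In the same step, C2-O9 rises to a double bond, S7-C2 drops to a single bond, C3-C8 rises to a double bond and C8-C4 drops to a single bond. The carbon that held the aryl ring at the end of an alkene now holds sulfur, and the alkene has moved out to the chain end. At the saddle point the reacting atoms form a ring of six, in a boat shape.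

How high is the barrier to that ring? From where is it counted? How far does the number move with the level of theory, and with a continuum around the molecule?

One thing needs settling before any energy: what follows is electronic energy at ωB97M-V/def2-TZVP on geometries from B3LYP-D3(BJ)/def2-SVP in the gas phase, with each barrier counted from the reactant at its lowest located minimum, wherever nothing else is named. The calculation has a 30.0 kcal/mol barrier at ωB97M-V/def2-TZVP//B3LYP-D3(BJ)/def2-SVP in the gas phase, in electronic energy, above the reactant at its lowest located minimum.

A single molecule goes in, and the count has two starting points on offer: the reactant at its lowest located minimum and the minimum at the reactant end of the path. From the second of these comes a 30.0 kcal/mol barrier at ωB97M-V/def2-TZVP//B3LYP-D3(BJ)/def2-SVP in the gas phase, in electronic energy, above the minimum at the reactant end of the path.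

Now the level of theory. Level after level on the same structures (the saddle point and the minima on both sides, from B3LYP-D3(BJ)/def2-SVP), the barrier in electronic energy above the reactant at its lowest located minimum in the gas phase reads 23.8 kcal/mol at B3LYP-D3(BJ)/def2-SVP, 22.8 kcal/mol at B3LYP-D3(BJ)/6-31G(d), 32.1 kcal/mol at M06-2X/def2-TZVP, 30.2 kcal/mol at ωB97X-D/def2-TZVP and 30.0 kcal/mol at ωB97M-V/def2-TZVP.

Each of the other levels can be set against the one that made the geometries. Begin with the smallest basis on the list: in electronic energy in the gas phase, the change from B3LYP-D3(BJ)/def2-SVP to B3LYP-D3(BJ)/6-31G(d)//B3LYP-D3(BJ)/def2-SVP moves the barrier, counted from the reactant at its lowest located minimum, by 1.0 kcal/mol: the two values count as about the same. Next, in electronic energy in the gas phase, the change from B3LYP-D3(BJ)/def2-SVP to M06-2X/def2-TZVP//B3LYP-D3(BJ)/def2-SVP raises the barrier, counted from the reactant at its lowest located minimum, by 8.3 kcal/mol. Then, in electronic energy in the gas phase, the change from B3LYP-D3(BJ)/def2-SVP to ωB97X-D/def2-TZVP//B3LYP-D3(BJ)/def2-SVP raises the barrier, counted from the reactant at its lowest located minimum, by 6.4 kcal/mol.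

Last comes the surrounding medium, with two continuum models for each of two solvents. For the first solvent, the barrier, counted from the reactant at its lowest located minimum, falls by 1.3 kcal/mol on the way from the gas phase into a conductor-like polarizable continuum model of toluene, at B3LYP-D3(BJ)/def2-SVP, in electronic energy. Its second model gives this: the barrier, counted from the reactant at its lowest located minimum, moves by 0.5 kcal/mol on the way from the gas phase into the SMD (solvation model based on density) continuum model of toluene, at B3LYP-D3(BJ)/def2-SVP, in electronic energy: the two values count as about the same. For the other solvent, the barrier, counted from the reactant at its lowest located minimum, falls by 2.5 kcal/mol on the way from the gas phase into a conductor-like polarizable continuum model of acetonitrile, at B3LYP-D3(BJ)/def2-SVP, in electronic energy. Its second model gives this: the barrier, counted from the reactant at its lowest located minimum, falls by 1.8 kcal/mol on the way from the gas phase into the SMD (solvation model based on density) continuum model of acetonitrile, at B3LYP-D3(BJ)/def2-SVP, in electronic energy.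

Where does the step lead? It ends at `[CH2:3]=[CH:8][C@H:4]([S:7][C:2](=[O:9])SC)c1cccc(F)c1`, with sulfur S7 on C4 and oxygen O9 double-bonded to C2.

The step has a -6.1 kcal/mol reaction energy at ωB97M-V/def2-TZVP//B3LYP-D3(BJ)/def2-SVP in the gas phase, in electronic energy, between the minima at the two ends of the path. Beside it stands a -3.7 kcal/mol reaction energy at B3LYP-D3(BJ)/def2-SVP in the gas phase, in electronic energy, between the minima at the two ends of the path.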